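The groups at the reacting atoms can be read from the drawing: `[CH:3]#[N+:2][O-:6].COC(=O)[C:8]#[C:9]C(C)(C)C>>COC(=O)[c:8]1[cH:3][n:2][o:6][c:9]1C(C)(C)C`. The step drawn here, read from left to right, is a 1,3-dipolar cycloaddition of a nitrile oxide to an alkyne. The nitrile oxide `[CH:3]#[N+:2][O-:6]` is a chain of three heavy atoms: C3, which carries one hydrogen and no other substituent, is triple-bonded to N2, and N2 is single-bonded to O6. N2 bears a formal positive charge and O6 a formal negative charge. The two ends of the alkyne `COC(=O)[C:8]#[C:9]C(C)(C)C` carry different groups. C8 bears a methyl ester, attached through the carbonyl carbon, and C9 bears a tert-butyl group, attached through the carbon that holds its three methyl groups. C3-C8 forms, joining the hydrogen-bearing carbon of the nitrile oxide to the ester-bearing alkyne carbon. O6-C9 forms, joining the oxygen of the nitrile oxide to the alkyne carbon with the tert-butyl group. In the product `COC(=O)[c:8]1[cH:3][n:2][o:6][c:9]1C(C)(C)C`, these two new bonds close a ring of five atoms, in which C3-N2, N2-O6 and C8-C9 are ring bonds, and the drawing carries no formal charge. All barriers rest on electronic energies from B3LYP-D3(BJ)/def2-SVP; the structures are the gas-phase ones throughout, and a solvent model is laid on them in single-point calculations; a barrier is counted from the separated molecules. From the gas phase to a conductor-like polarizable continuum model of toluene this step's barrier goes from 8.4 kcal/mol to 10.2 kcal/mol, a shift of +1.8 kcal/mol with the change of medium. Looking at all 285 counted steps of this class, a median shift of +1.1 kcal/mol is found, and a span of +0.6 kcal/mol to +1.6 kcal/mol for eight of ten; this step belongs to those counted and lies above that span. Turning to a further step of this class, the barrier in the gas phase plus 1.1 kcal/mol serves as the estimate of the one in the conductor-like model of toluene, plus or minus 0.5 kcal/mol, the farthest that the span runs from its median; the margin takes up the spread of the shift: how near a continuum model comes to a real solvent is another matter. This step's barrier by the rule is 8.4 kcal/mol plus 1.1 kcal/mol, which is 9.5 kcal/mol; the barrier computed in the conductor-like model of toluene is 10.2 kcal/mol; the two lie 0.7 kcal/mol apart, outside the margin; without the 1.1 kcal/mol of the rule the gap is 1.8 kcal/mol.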